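`C[C:2]([CH3:1])=[CH:9][CH-:5][N+:7]#[C:8]C#N>>C[C:2](=[CH2:1])/[CH:9]=[CH:5]\[N:7]=[CH:8]\C#N`

`C[C:2]([CH3:1])=[CH:9][CH-:5][N+:7]#[C:8]CC#N>>C[C:2](=[CH2:1])/[CH:9]=[CH:5]\[N:7]=[CH:8]\CC#N`

Read from left to right, both reactions drawn here are of one class: each is a [1,6] shift of hydrogen from a methyl group, cis to the dipole on the far carbon of the vinyl group, to the nitrile carbon of a C-vinyl nitrile ylide, giving a 2-azatriene.

The two drawings differ at one place, the group on C8: the cyano member has a cyano group bonded directly to C8, and the cyanomethyl member has a cyanomethyl group, in which a methylene carbon stands between C8 and the cyano group. Each reactant is an open chain. C8 is the nitrile carbon, triply bonded to N7, which bears the formal positive charge. N7 is joined to C5, the carbon with the formal negative charge. C5 is bonded to C9, and C9 is double-bonded to C2, which carries two methyl groups; C1 is the carbon of one of them and holds H1. In both members, the H1-C1 bond breaks and the H1-C8 bond forms. As drawn, C1-C2 rises to a double bond, C2-C9 drops to a single bond, C9-C5 rises to a double bond, and N7-C8 drops from a triple to a double bond. The changed group therefore stands directly on an atom that gains a bond: C8, the atom that receives H1. Each product is an open chain with a methylene end at C1, and C8 bears the former H1 beside the cyano group in the cyano member and beside the cyanomethyl group in the cyanomethyl member.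

The barriers are given at B3LYP-D3(BJ)/def2-SVP, in the gas phase, all of them; the zero of both barriers is the reactant at its lowest located minimum; at 1.0 kcal/mol or less a gap counts as too close to call; both kinds of energy rest on the geometries computed at B3LYP-D3(BJ)/def2-SVP, and the harmonic frequencies are computed there too; the free energies are for 298.15 K, each molecule taken as an ideal gas at 1 atm.

In electronic energy one finds a barrier of 13.5 kcal/mol for the cyano member and of 15.0 kcal/mol for the cyanomethyl member: the two lie 1.5 kcal/mol apart, and the cyano member has the lower barrier.

The cyano member's barrier stands at 12.3 kcal/mol and the cyanomethyl member's at 14.5 kcal/mol in free energy, a gap of 2.2 kcal/mol with the cyano member as the lower.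

From electronic energy to free energy the cyano member's barrier moves by -1.2 kcal/mol and the cyanomethyl member's by -0.5 kcal/mol; the gap, the cyanomethyl member's barrier less the cyano member's, goes from +1.5 kcal/mol to +2.2 kcal/mol: a move of 0.7 kcal/mol.

Over 123 counted pairs, made of 113 reactions of this class, the median size of a barrier's move is 0.7 kcal/mol, that of a gap's move 0.3 kcal/mol; 0.8 kcal/mol or less is the move of eight gaps in ten; where the gap is called in electronic energy, in 40 pairs, the order holds in free energy in 30, turns in none and is too close to call in 10; this pair is among those counted.

For a further pair of this class, the estimate of the gap in free energy is the gap in electronic energy, to within 0.8 kcal/mol in eight cases of ten; the barriers themselves move at least twice as far: 0.7 kcal/mol in the median against 0.3 kcal/mol; none of these numbers says how accurate the harmonic treatment is.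

For this pair the gap's move is 0.7 kcal/mol: within the 0.8 kcal/mol that covers eight cases of ten; and the order stands: the lower barrier is the cyano member's in electronic energy and in free energy.

How often such an estimate holds was counted on some computed cases of the class; for further cases it may hold less often.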